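Start with the bonds that have to be made and broken, and take the step as drawn: `COC[C:7]([CH2:9][CH2:8][CH:2]=[CH2:5])=[CH2:3]>>COC[C:7](=[CH2:9])[CH2:3][CH2:5][CH:2]=[CH2:8]`. The step drawn here, read from left to right, is a Cope rearrangement. Which bond has to be made? C5-C3, which joins the two methylene ends of the chain. Which bond has to be broken? C8-C9, the single bond between the two methylene carbons in the middle of the chain.

Now, what is the reactant? You are looking at an open chain of six carbons with a double bond at each end, and a side arm that holds an ether oxygen. One double bond lies between C3 and C7, the other between C5 and C2. C9 and C8 link C7 to C2. What sits at the reacting atoms? C7 carries the side arm, a methoxymethyl group, and no other reacting atom carries a substituent. C2 bears one hydrogen, while C3, C5, C8 and C9 bear two hydrogens each.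

At the saddle point the six reacting atoms C3, C7, C9, C8, C2 and C5 form a ring, and the shape of that ring is a boat.

What is new in the product? C5-C3 forms, and C3 and C5 are now linked methylene carbons in the chain. C5-C2 drops to a single bond, and so does C7-C3. C2-C8 rises to a double bond, and C8 is now a methylene end. C9-C7 rises to a double bond, and C9 is now a methylene end on C7, which keeps its methoxymethyl group. Drawn without labels, product and reactant are the same molecule.

On geometries from B3LYP-D3(BJ)/def2-SVP throughout: electronic energies in the gas phase, with barriers from the reactant at its lowest located minimum. From B3LYP/def2-SVP to B3LYP-D3(BJ)/def2-SVP this step's barrier goes from 41.3 kcal/mol to 38.4 kcal/mol: by -2.9 kcal/mol. Its class, 506 steps computed alike, has a median of -2.6 kcal/mol for that change, with eight of ten from -5.0 kcal/mol to -1.6 kcal/mol: this step lies inside that span. In eight of ten or more of these steps the class's median, added to the barrier at B3LYP/def2-SVP, gave the barrier at B3LYP-D3(BJ)/def2-SVP to within 2.4 kcal/mol: on a next step of the class computed alike allow for that much. Held against this step: the sum, 38.7 kcal/mol, lies 0.3 kcal/mol from the barrier at B3LYP-D3(BJ)/def2-SVP, 38.4 kcal/mol: inside the allowance.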